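The forecaster thought of cost on seeing these two structures, and it reasoned that no metal or acid would be there to help. Notes to self, so the step as drawn goes down now: `COC[C@@H:1](C)[OH:8].C1C[C:2](=[O:6])C1>>COC[C:1](C)=[O:8].C1C[CH:2]([OH:6])C1`.

As drawn, from left to right, this step is an uncatalysed transfer of two hydrogens from an alcohol to a carbonyl group.

Reading the drawing: partner A is `COC[C@@H:1](C)[OH:8]`, which bears C1, H8, H1 and O8, and partner B is `[O:6]=[C:2]1CCC1`, which bears C2 and O6. In partner A, C1 carries a methyl group, a methoxymethyl group, H1 and the hydroxyl oxygen O8, which holds H8. Partner B is a four-membered ring of carbons, and C2 is the ring carbon with the double bond to O6. On the right of the arrow the former H1 sits on C2 and the former H8 sits on O6. H1-C1 and O8-H8 break, while H1-C2 and H8-O6 form. C1-O8 rises to a double bond and C2-O6 drops to a single bond.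

Back to the forecast. The forecaster argued that one carbon-hydrogen bond would have to stretch a long way before the new one gained strength. It reasoned that H8 would also have to sit between two oxygens during that stretch. It thought the methoxymethyl group would change little. The forecaster reasoned that C2 would want to become tetrahedral in its four-membered ring. That should lower the barrier a bit, but the double transfer would stay costly.

For the geometry, the forecaster expected H1 to sit roughly midway between C1 and C2. The forecaster reasoned that the shift of H8 would be less advanced in length terms, since the oxygen-hydrogen bonds would be short and the two oxygens would approach closely. The forecaster judged that symmetric making and breaking of bonds would place the transition state in the centre.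

Now the calculation, beginning with the overall shape of the path. The path runs in one stage.

Frontier orbitals next: the calculation has the HOMO of partner A at -7.2 eV at B3LYP-D3(BJ)/def2-SVP and the LUMO of partner B at -0.8 eV at B3LYP-D3(BJ)/def2-SVP. The gap from the HOMO of partner B to the LUMO of partner A at B3LYP-D3(BJ)/def2-SVP, 8.0 eV, is larger than the gap from the HOMO of partner A to the LUMO of partner B at B3LYP-D3(BJ)/def2-SVP, 6.4 eV.

Then the energies. Unless something else is named, barriers are counted from the complex of the two partners and given in electronic energy, in the gas phase, at ωB97M-V/def2-TZVP//B3LYP-D3(BJ)/def2-SVP. The overall step comes with a reaction energy that comes to 1.6 kcal/mol in electronic energy between the minima at the two ends of the path at ωB97M-V/def2-TZVP//B3LYP-D3(BJ)/def2-SVP in the gas phase. For the climb itself, one set of structures, the saddle point and the minima on both sides as optimised at B3LYP-D3(BJ)/def2-SVP, gives a barrier in electronic energy above the complex of the two partners in the gas phase of 28.5 kcal/mol at B3LYP-D3(BJ)/def2-SVP, 32.8 kcal/mol at B3LYP/6-31G(d), 27.6 kcal/mol at PBE0-D3(BJ)/def2-TZVP, 33.9 kcal/mol at ωB97X-D/def2-TZVP and 35.0 kcal/mol at ωB97M-V/def2-TZVP. On the height: the blind forecast of 38.0 kcal/mol for the barrier in electronic energy above the complex of the two partners at ωB97M-V/def2-TZVP//B3LYP-D3(BJ)/def2-SVP in the gas phase was 3.0 kcal/mol too high.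

Now the geometry, starting with the two bonds that break. The optimised structures have H1-C1 measuring 1.11 Å at the reactant end of the path and H1-C1 measuring 1.34 Å at the transition state. The forecast of 1.36 Å for H1-C1 was 0.02 Å too long, which counts as a hit.

Turning to the oxygen side, the path has O8-H8 measuring 0.97 Å at the reactant end of the path and O8-H8 measuring 1.19 Å at the transition state. For this bond, the forecast of 1.14 Å for O8-H8 was 0.05 Å too short, which counts as a hit.

On the receiving partner, the saddle point has H1-C2 measuring 1.32 Å and H8-O6 measuring 1.20 Å. The far end of the path has H1-C2 measuring 1.11 Å at the product end of the path and H8-O6 measuring 0.97 Å.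

Bond orders and charges need their definition written down once: the bond orders are of Wiberg's kind, in the IAO basis and the charges are IAO charges, at B3LYP-D3(BJ)/def2-SVP. The bond order of H1-C2 at the transition state, 0.47, and that of H8-O6, 0.43, are about the same, and the bond order of H1-C1 at the transition state, 0.44, and that of O8-H8, 0.44, are about the same. The two carbon-oxygen bonds show a C1-O8 bond order of 1.28 at the transition state and a C2-O6 bond order of 1.32.

Charges, atom by atom, each with its starting value. At the alcohol carbon the calculation has C1 with a charge of 0.13 e at the reactant end of the path and C1 with a charge of 0.28 e at the transition state. At the carbonyl carbon the pair is C2 with a charge of 0.40 e at the reactant end of the path and C2 with a charge of 0.27 e at the transition state. The carbonyl oxygen has O6 with a charge of -0.39 e at the reactant end of the path and O6 with a charge of -0.47 e at the transition state. For the whole molecules, partner A has given up 0.21 e of charge at the transition state, and partner B has taken up 0.21 e of charge at the transition state.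

Last question: where on the path does the saddle point sit? The four forming and breaking bonds have made 51% of their change in bond order on average at the transition state. H1-C2, H8-O6, H1-C1 and O8-H8 are about equally far along at the transition state. The blind forecast that the transition state would be central holds: this is a central transition state.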